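The step is drawn as `CC[C:6](=[O:1])/[CH:5]=[C:9](/C)[O:4][CH:7]=O>>CC/[C:6]([O:1][CH:7]=O)=[CH:5]/[C:9](C)=[O:4]`. The step drawn here, read from left to right, is a 1,5-shift of an acyl group between the two oxygens of an enol ester of a 1,3-dicarbonyl compound.

The bond to be made is O1-C7 and the bond to be broken is O4-C7: one carbon, C7, exchanges one oxygen partner for another. The reactant is an open chain with no ring. C6 is a ketone carbon: it carries an ethyl group, a double bond to O1 and a single bond to C5. C5 bears one hydrogen and is joined to C9 by a double bond. C9 carries a methyl group and O4, and O4 in turn carries C7, the carbon of a formyl group, which bears one hydrogen and a doubly bonded oxygen of its own. Across the C5-C9 double bond, C6 and O4 are drawn on the same side. The atoms O1, C6, C5, C9 and O4 make up the five-atom chain whose two oxygen ends are the old and the new partner of C7.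

Four further bonds change their order. O1-C6 drops to a single bond, C6-C5 rises to a double bond, C5-C9 drops to a single bond, and C9-O4 rises to a double bond.

The product is an isomer of the reactant, again with no ring. New in it are the formyl group on O1, the double bond between C6 and C5, with O1 and C9 drawn on the same side of it, and a ketone at C9, with O4 as its carbonyl oxygen. The ethyl end of the chain now bears the ester, and the methyl end bears the ketone.

In this class one molecule passes through the saddle point; level, geometries and harmonic frequencies: B3LYP-D3(BJ)/def2-SVP, gas phase; both barriers count from the reactant at its lowest located minimum. Vibrations keep half a quantum each even at absolute zero: the zero-point energy; its change on the way to the saddle point goes into the barrier. 11.4 kcal/mol in electronic energy, 11.3 kcal/mol with zero-point energy: a correction of -0.1 kcal/mol. In the 213 reactions counted for this class the median correction is -0.5 kcal/mol, four in five from -0.9 kcal/mol to -0.3 kcal/mol. What to try on a further reaction of the class: take off 0.5 kcal/mol, allow a margin of 0.4 kcal/mol; at least four cases in five stayed inside that. For this reaction the median correction gives 10.9 kcal/mol, the computed barrier 11.3 kcal/mol: a gap of 0.4 kcal/mol, inside the margin.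

How often such an estimate holds was counted on some computed cases of the class; for further cases it may hold less often.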